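When a ring closes across two new bonds, how far has each of them come at the top of the climb? The reaction in question is `CCC[C:6]#[N+:8][S-:9].COC(=O)[C:1]#[N:5]>>CCC[c:6]1[n:8][s:9][c:1](C(=O)OC)[n:5]1`. The step drawn here, read from left to right, is a 1,3-dipolar cycloaddition of a nitrile sulfide to a cyano group. Partner A is `CCC[C:6]#[N+:8][S-:9]`, which bears C6, N8 and S9, and partner B is `COC(=O)[C:1]#[N:5]`, which bears C1 and N5.

Begin with the drawing. In partner A, the propyl chain stands on C6, C6-N8 is a triple bond, and S9 is bonded to N8. In partner B, the ester group stands on C1, and N5-C1 is a triple bond. Two bonds form, C6-N5 and S9-C1. The product is drawn with a five-membered ring.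

That leaves several things to establish. Does an intermediate stand on the way? Which partner gives electrons? What does it cost to bend each partner into shape? How high is the climb, and where does the step end?

On the first question, the path runs in one stage, and the saddle point has a single imaginary frequency of 329i cm-1. How long are the forming bonds there? The optimised structure has lengths of 2.08 Å for C6-N5 and 2.58 Å for S9-C1 at the transition state. At the other end of the path stand a C6-N5 distance of 1.37 Å at the product end of the path and an S9-C1 distance of 1.74 Å.

What common scale serves for a carbon-nitrogen pair and a sulfur-carbon pair? Bond order is one candidate, and charges are IAO charges and bond orders are Wiberg bond orders in the IAO basis, at B3LYP-D3(BJ)/def2-SVP. The saddle point has a C6-N5 bond order of 0.29 at the transition state and an S9-C1 bond order of 0.26. The two triple bonds stand at a C6-N8 bond order of 2.23 and an N5-C1 bond order of 2.56. On the progress of the new bonds, the two forming bonds have made 22% of their change in bond order on average. Has one of them come further? At the transition state, C6-N5 and S9-C1 are about equally far along, with a synchronicity of 0.97 at the transition state. This is an early transition state.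

Now the electrons. Partner A has given up 0.15 e of charge at the transition state, and partner B has taken up 0.15 e of charge at the transition state. The atom S9 carries -0.15 e on S9 at the reactant end of the path, then 0.00 e on S9 at the transition state. For the frontier orbitals, the gap from the HOMO of partner B to the LUMO of partner A at B3LYP-D3(BJ)/def2-SVP, 8.6 eV, is larger than the gap from the HOMO of partner A to the LUMO of partner B at B3LYP-D3(BJ)/def2-SVP, 3.6 eV.

Energies enter from here on, and unless something else is named, an energy here is an electronic energy with zero-point energy at ωB97M-V/def2-TZVP on geometries from B3LYP-D3(BJ)/def2-SVP in the gas phase and a barrier is counted from the separated molecules. What does the bending cost? In the calculation, the electronic distortion energy of partner A at B3LYP-D3(BJ)/def2-SVP in the gas phase, 15.3 kcal/mol, is larger than that of partner B, 4.5 kcal/mol. Against that, the computed pair has an electronic interaction energy of -20.8 kcal/mol between the two distorted partners at the transition state at B3LYP-D3(BJ)/def2-SVP in the gas phase.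

How high is the climb, and how much hangs on the method? As computed, one set of structures, the saddle point and the minima on both sides as optimised at B3LYP-D3(BJ)/def2-SVP, gives a barrier in electronic energy with zero-point energy above the separated molecules in the gas phase of 5.8 kcal/mol at ωB97X-D/6-311+G(d,p), 3.8 kcal/mol at ωB97X-D/def2-SVP, 6.3 kcal/mol at ωB97X-D/def2-TZVP and 3.7 kcal/mol at ωB97M-V/def2-TZVP.

Where does the step end? The calculation closes it with a -58.8 kcal/mol reaction energy at ωB97M-V/def2-TZVP//B3LYP-D3(BJ)/def2-SVP in the gas phase, in electronic energy with zero-point energy, between the separate, relaxed molecules of the two sides.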